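`FC(F)(F)c1ccc([N:1]=[N+:8]=[N-:9])cc1.CNC(=O)[CH:3]=[CH2:2]`

Groups at the reacting atoms, as drawn: the azide nitrogen N1 carries a phenyl ring, and that ring has a trifluoromethyl group para to N1. N8 is the middle atom of the azide chain and N9 its terminal atom, and neither carries a substituent. On the alkene, C3 carries one hydrogen and the carbonyl carbon of a secondary amide, whose nitrogen bears a methyl group and one hydrogen. C2 is the bare methylene end, with two hydrogens. Written out, the step is `FC(F)(F)c1ccc([N:1]=[N+:8]=[N-:9])cc1.CNC(=O)[CH:3]=[CH2:2]>>CNC(=O)[C@H:3]1[N:9]=[N:8][N:1](c2ccc(C(F)(F)F)cc2)[CH2:2]1`. As drawn, from left to right, this step is a 1,3-dipolar cycloaddition of an azide to an alkene.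

The azide `[N-:9]=[N+:8]=[N:1]c1ccc(C(F)(F)F)cc1` is drawn as a linear chain N1, N8, N9 with two double bonds, a formal plus charge on N8 and a formal minus charge on N9. The alkene `[CH2:2]=[CH:3]C(=O)NC` has its C2-C3 double bond directly on the carbonyl carbon. The aryl ring, the trifluoromethyl group and the amide unit are drawn the same on both sides of the arrow, and every atom of both molecules stays in the product.

Two bonds form between the molecules, each joining one end of the azide chain to one end of the alkene: N1-C2 forms, and N9-C3 forms. The aryl-bearing nitrogen is therefore joined to the methylene carbon, and the terminal nitrogen to the carbon with the amide group. C2-C3 drops to a single bond, and N1-N8 drops to a single bond. The product `CNC(=O)[C@@H:3]1[CH2:2][N:1](c2ccc(C(F)(F)F)cc2)[N:8]=[N:9]1` has a new ring of five atoms, three nitrogens and two carbons, in the sequence N1, N8, N9, C3, C2, and the formal charges are gone. In it N1 bears the aryl ring as a neutral nitrogen with three single bonds, and C3 bears the amide group and one hydrogen and is a stereocentre, drawn as one configuration.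

On geometries from B3LYP-D3(BJ)/def2-SVP throughout: electronic energies in the gas phase, with barriers from the separated molecules. From B3LYP-D3(BJ)/def2-SVP to ωB97M-V/def2-TZVP this step's barrier goes from 10.1 kcal/mol to 16.1 kcal/mol: by +6.0 kcal/mol. The 443 steps of its class computed alike show +6.3 kcal/mol in the median for that change, eight of ten between +5.4 kcal/mol and +7.2 kcal/mol: this step lies inside that span. A next step of this class computed alike: its barrier at B3LYP-D3(BJ)/def2-SVP plus the class's median, give or take 0.9 kcal/mol, is what to expect at ωB97M-V/def2-TZVP: it held in eight of ten or more of these steps. On this step itself 10.1 kcal/mol with the median added gives 16.4 kcal/mol, 0.3 kcal/mol from the 16.1 kcal/mol at ωB97M-V/def2-TZVP: within that allowance.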